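`CCC[C-:7]([C:6](C)=[CH2:2])[N+:1](C)=[CH2:5]>>CCC[C:7]1=[C:6](C)[CH2:2][CH2:5][N:1]1C`

`C[C:6](=[CH2:2])[C-:7](c1c(F)c(F)c(F)c(F)c1F)[N+:1](C)=[CH2:5]>>C[C:6]1=[C:7](c2c(F)c(F)c(F)c(F)c2F)[N:1](C)[CH2:5][CH2:2]1`

The two reactions shown share their class: either one, taken from left to right as drawn, is a 1,5-electrocyclisation of a C-vinyl azomethine ylide.

One group separates the two structures: C7 carries a propyl group in the propyl member and a pentafluorophenyl group in the pentafluorophenyl member. Each left-hand side is an open-chain ylide. C7 bears the negative formal charge and is bonded to N1 and to C6. N1 bears the positive formal charge, a methyl group and a double bond to the methylene carbon C5. C6 bears a methyl group and a double bond to the methylene carbon C2. Each right-hand side is a neutral molecule with a five-membered ring that contains one nitrogen atom. The ring runs from N1 through C5, C2, C6 and C7 back to N1. The bond changes are alike in both reactions. C5-C2 is the new bond, and it closes the ring between the two methylene ends. N1-C5 drops to a single bond, and C6-C2 drops to a single bond. C7-C6 rises to a double bond. Both formal charges are gone on the right-hand side. The changed group sits directly on an atom whose bonds change. On the left-hand side it is attached to C7, the negatively charged carbon, through a methylene carbon in the propyl member and through a ring carbon in the pentafluorophenyl member. On the right-hand side its attachment is to C7 as a ring atom, bonded to N1 and standing at one end of the C7-C6 double bond.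

A reaction energy is, for both members, the difference between the reactant and the product, each at its lowest located minimum, left-hand side subtracted from right-hand side; lower means more negative or less positive, and a lower member is named only where the two differ by more than 1.0 kcal/mol; the same structures, optimised at B3LYP-D3(BJ)/def2-SVP, are used for both kinds of energy, and the harmonic frequencies come from that level; what is compared throughout is the reaction energy at B3LYP-D3(BJ)/def2-SVP in the gas phase; zero-point correction means adding, for each molecule, the energy that its harmonic vibrations keep at absolute zero. The reaction energies in electronic energy are -45.6 kcal/mol (the propyl member) and -40.9 kcal/mol (the pentafluorophenyl member); the propyl member's reaction energy is the lower of the two, by 4.7 kcal/mol. Taken in the zero-point-corrected energy, the reaction energy is -43.7 kcal/mol in the propyl member's case and -38.8 kcal/mol in the pentafluorophenyl member's: the propyl member is lower in reaction energy by 4.9 kcal/mol. Run the pentafluorophenyl member's reaction forwards and the propyl member's backwards, on paper: the energy of that exchange is the pentafluorophenyl member's reaction energy less the propyl member's. The shifts from electronic energy to the zero-point-corrected energy are +1.9 kcal/mol (the propyl member) and +2.1 kcal/mol (the pentafluorophenyl member); the difference between the two changes by 0.2 kcal/mol, from +4.7 kcal/mol to +4.9 kcal/mol. For 154 counted pairs from 112 reactions of the class, the median sizes are 2.1 kcal/mol for the shift of a reaction energy and 0.2 kcal/mol for the change of a difference; in eight pairs out of ten the change stays at 0.5 kcal/mol or less; a lower member is named in electronic energy in 132 pairs; in the zero-point-corrected energy that member stays lower in 128, gives way in none, and the call is too close in 4; the pairs counted for the class include this pair. Looking ahead to the next pair of this class, take the difference as it stands in electronic energy and use that value in the zero-point-corrected energy: eight pairs out of ten stay within 0.5 kcal/mol; in 128 of the 132 ranked pairs the lower member stays the same; single reaction energies are shifted at least twice as much, 2.1 kcal/mol against 0.2 kcal/mol in the median; the counts compare one setting with the other and give no verdict on the harmonic treatment. This pair's own difference changes by 0.2 kcal/mol between the two settings, within the rule's 0.5 kcal/mol; the ranking is the same both times: the propyl member lies lower in electronic energy and in the zero-point-corrected energy.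

How often such an estimate holds was counted on some computed cases of the class; for further cases it may hold less often.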